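Bonds first: in `N#Cc1ccc(C[CH2:3][C:1](=O)[CH:7]=[N+:5]=[N-:8])cc1>>N#Cc1ccc(C[CH2:3][CH:7]=[C:1]=O)cc1.[N:5]#[N:8]`, C3-C7 forms, C3-C1 breaks and C7-N5 breaks. The step drawn here, read from left to right, is a Wolff rearrangement.

What are you looking at on the left? The reactant is a diazo ketone, `N#Cc1ccc(C[CH2:3][C:1](=O)[CH:7]=[N+:5]=[N-:8])cc1`. Walk along its chain from the benzene ring: you meet an unlabelled methylene group, then the methylene carbon C3, then the carbonyl carbon C1, then C7, which carries one hydrogen and the diazo group. That diazo group is C7 joined to N5, and N5 joined to N8. As drawn, N5 bears a positive formal charge and N8 a negative one.

And on the right? You find two molecules: the ketene `N#Cc1ccc(CCC=C=O)cc1` and the nitrogen molecule `N#N`. Neither carries a formal charge as drawn.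

So what has to happen between the two sides? Two bonds break and one forms. C7-N5 breaks, and N5 leaves with N8. N5-N8 rises to a triple bond. C3-C1 breaks as well, and C3-C7 forms, so C3 ends up on C7. C1-C7 rises to a double bond, and C1 keeps its double bond to oxygen.

Now check each reacting atom and its neighbours. In the reactant, C1 is joined to C3, to oxygen and to C7; in the ketene, it is joined to C7 and to oxygen alone. In the reactant, C7 is joined to C1, to N5 and to its hydrogen; in the ketene, it is joined to C1, to C3 and to that same hydrogen.

What does the moving carbon bring with it? C3 bears two hydrogens and the unlabelled methylene group, and that methylene group holds the benzene ring. The cyano group stands on the ring carbon opposite the chain. So the ring and its cyano group travel on C3 from C1 to C7.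

At B3LYP-D3(BJ)/def2-SVP in the gas phase: electronic energies, counted from the minimum at the reactant end of the path; a bond's progress is the share made of its change in Wiberg bond order between the path's two ends. 43.9 kcal/mol up to the saddle point, -21.5 kcal/mol from end to end of the path. The saddle point has C3-C7 at 2.22 Å (bond order 0.18), C3-C1 at 1.60 Å (bond order 0.80) and C7-N5 at 2.21 Å (bond order 0.20). At the saddle point the three forming and breaking bonds have come 40% of their way on the mean; its class, 90 steps computed alike, has a median of 40%, with eight of ten from 39% to 41%: this step lies at that median. Of these steps the half with a reaction energy of -23.2 kcal/mol or under has its saddle points at a median of 40%, the other half at 40%: within a point of each other: in this class the two halves do not part; this step is of the less downhill half. Three classes computed alike, in the order of their median reaction energies, each with that median and with the median of how far the bonds have come at its saddle points: 78 steps of the kind a Diels-Alder reaction with an alkyne as the dienophile: -54.9 kcal/mol, 29%; this step's own class, 90 steps: -23.2 kcal/mol, 40%; 210 steps of the kind a Diels-Alder reaction of an azine with an alkene: -7.0 kcal/mol, 42%. A next step of this step's class has one point to allow for around the class's median: eight of ten or more of its steps keep within that. With the geometries unchanged, a better level, ωB97M-V/def2-TZVP, gives this step a barrier of 33.5 kcal/mol and a reaction energy of -31.9 kcal/mol. At ωB97M-V/def2-TZVP the median reaction energy for this step's class would be about -33 kcal/mol in place of -23.2 kcal/mol. At ωB97M-V/def2-TZVP the median reaction energy for the Diels-Alder reaction of an azine with an alkene would be about -13 kcal/mol in place of -7.0 kcal/mol.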